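The question is how high the barrier of this step stands, and what that figure becomes as one kind of energy gives way to the next.

In `C[C:7](C#N)=[N+:4]=[N-:6]`, the diazo carbon C7 carries a methyl group and a cyano group. It is joined to N4, and N4 is joined to the terminal N6. In `C/[CH:3]=[N:8]/c1ccc(Cl)cc1`, C3 carries a methyl group and a hydrogen and is doubly bonded to N8, which bears the para-chlorophenyl ring. The step as drawn is `C[C:7](C#N)=[N+:4]=[N-:6].C/[CH:3]=[N:8]/c1ccc(Cl)cc1>>C[C@:7]1(C#N)[N:4]=[N:6][N:8](c2ccc(Cl)cc2)[C@H:3]1C`. The new bonds are C7-C3 and N6-N8, and the two molecules become one five-membered ring of C7, N4, N6, N8 and C3. C7-N4 drops to a single bond, and C3-N8 drops to a single bond.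

The step drawn here, read from left to right, is a 1,3-dipolar cycloaddition of a diazo compound to an imine.

How high does the saddle point stand above the separated molecules? Where does it stand once each further term of the energy comes in? And where does the step lead?

Here the level is ωB97M-V/def2-TZVP//B3LYP-D3(BJ)/def2-SVP in the gas phase, energies are told in electronic energy and a barrier is measured from the separated molecules, save where something else is named. On this footing, the calculation gives a barrier of 19.5 kcal/mol above the separated molecules, in electronic energy at ωB97M-V/def2-TZVP//B3LYP-D3(BJ)/def2-SVP in the gas phase.

The zero-point term is the first to enter, and the computed saddle point then shows a barrier of 20.7 kcal/mol above the separated molecules, in electronic energy with zero-point energy at ωB97M-V/def2-TZVP//B3LYP-D3(BJ)/def2-SVP in the gas phase. Enthalpy comes next, where the calculation reports a barrier of 19.9 kcal/mol above the separated molecules, in enthalpy at ωB97M-V/def2-TZVP//B3LYP-D3(BJ)/def2-SVP in the gas phase.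

Free energy enters with a harmonic treatment of the vibrations, and the computed value is a barrier of 34.5 kcal/mol above the separated molecules, in free energy (harmonic, 1 atm) at ωB97M-V/def2-TZVP//B3LYP-D3(BJ)/def2-SVP in the gas phase. With the low modes treated after Grimme, the same saddle point carries a barrier of 35.3 kcal/mol above the separated molecules, in free energy (low modes after Grimme, 1 atm) at ωB97M-V/def2-TZVP//B3LYP-D3(BJ)/def2-SVP in the gas phase.

One choice remains, the standard state. For a dissolved species, the standard state of a free energy is a fixed reference concentration on the molar scale, which takes the place of a fixed reference pressure.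

On that footing, the harmonic treatment yields a barrier of 32.6 kcal/mol above the separated molecules, in free energy (harmonic, 1 M) at ωB97M-V/def2-TZVP//B3LYP-D3(BJ)/def2-SVP in the gas phase. The treatment after Grimme yields a barrier of 33.4 kcal/mol above the separated molecules, in free energy (low modes after Grimme, 1 M) at ωB97M-V/def2-TZVP//B3LYP-D3(BJ)/def2-SVP in the gas phase.

The path has a reaction energy that comes to -12.1 kcal/mol between the minima at the two ends of the path, in electronic energy at B3LYP-D3(BJ)/def2-SVP in the gas phase. The step has a reaction energy that comes to -18.4 kcal/mol between the minima at the two ends of the path, in electronic energy at ωB97M-V/def2-TZVP//B3LYP-D3(BJ)/def2-SVP in the gas phase.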